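What can be read off the drawings? The ring `F[C:7]1=[CH:1][CH2:4][CH:3]=[CH:6][CH2:11]1` carries a fluorine on C7, and `COc1cccc([C:7]2=[CH:1][CH2:4][CH:3]=[CH:6][CH2:11]2)c1` carries a 3-methoxyphenyl group on the same atom; nothing else differs. C7 itself loses no hydrogen. It is bonded to C1 and to C11, and C11 is one of the two carbons that give up a hydrogen. The other is C4, opposite C11 in the ring. H4-H11 forms, while H4-C4 and C11-H11 break. The products as drawn are `Fc1ccccc1` and `COc1cccc(-c2ccccc2)c1`, each beside a hydrogen molecule.

What should the change in the group do to the barrier? From the structures one would expect the aryl ring to conjugate with a single double bond in the reactant and with the whole emerging ring at the transition state. The forecaster reasoned that this extra delocalization would lower the barrier. It argued that fluorine would gain little of this because its donation into C7 would already be present in the reactant. The forecaster thought that the inductive pull of fluorine would tighten C11-H11. The forecaster concluded that the 3-methoxyphenyl member would have the lower barrier and guessed a figure for the gap.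

Barriers are counted from the reactant at its lowest located minimum; unless something else is named they are given in electronic energy, in the gas phase, at ωB97M-V/def2-TZVP//B3LYP-D3(BJ)/def2-SVP. On the direction of the effect, the blind forecast that the 3-methoxyphenyl member would have the lower barrier holds: the barrier in electronic energy above the reactant at its lowest located minimum at ωB97M-V/def2-TZVP//B3LYP-D3(BJ)/def2-SVP in the gas phase for the 3-methoxyphenyl member, 49.3 kcal/mol, is lower than that for the fluoro member, 53.7 kcal/mol. The blind forecast of 1.5 kcal/mol for the gap by which the 3-methoxyphenyl member would lie below the other, both barriers taken in electronic energy above the reactant at its lowest located minimum at ωB97M-V/def2-TZVP//B3LYP-D3(BJ)/def2-SVP in the gas phase, came out 2.9 kcal/mol too small. The barrier in electronic energy above the reactant at its lowest located minimum at ωB97M-V/def2-TZVP//B3LYP-D3(BJ)/def2-SVP in the gas phase of the 3-methoxyphenyl member lies 4.4 kcal/mol below that of the fluoro member.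

An energy difference says nothing yet about the reacting atoms. What has to be known next is how each transition state looks there. The group stands beside C11. The bond to ask about next is C11-H11, with H4-C4 set beside it. How long are the two in the fluoro member? H4-C4 at the transition state of the fluoro member, 1.50 Å, and C11-H11, 1.50 Å, are about the same. Turning to the 3-methoxyphenyl member, H4-C4 at the transition state of the 3-methoxyphenyl member, 1.50 Å, and C11-H11, 1.50 Å, are about the same.

A length is one measure; how far has each bond come in its change? By bond order is meant the Wiberg bond order in the IAO basis, at B3LYP-D3(BJ)/def2-SVP. On that measure, C11-H11 and H4-C4 are about equally far along at the transition state of the fluoro member, and at the transition state of the 3-methoxyphenyl member, H4-C4 and C11-H11 are about equally far along.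

Do the two members part anywhere, then, once H4-H11 is brought in as well? The two members are about the same in the H4-H11 distance, the H4-C4 distance, the C11-H11 distance, the share of its change in bond order that H4-H11 has made, the share of its change in bond order that H4-C4 has made and the share of its change in bond order that C11-H11 has made, all at the transition state. And where on the path does the saddle point lie? The transition state is central in both members.

Where does the step end? The reaction energy in electronic energy between the separate, relaxed molecules of the two sides at ωB97M-V/def2-TZVP//B3LYP-D3(BJ)/def2-SVP in the gas phase for the fluoro member, 2.4 kcal/mol, is higher than that for the 3-methoxyphenyl member, 0.4 kcal/mol.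

One question remains for a sceptic: how far does the effect hang on the choice of method? The barrier in electronic energy above the reactant at its lowest located minimum at B3LYP-D3(BJ)/def2-SVP in the gas phase for the fluoro member, 50.2 kcal/mol, is higher than that for the 3-methoxyphenyl member, 46.2 kcal/mol.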